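Before trusting any number, look at what the drawing settles. In `CO[c:1]1[cH:7][cH:2]o[cH:6]1` the methoxy group sits on C1, and C1 is joined to C6 on one side and C7 on the other. C2 is joined to C7. Both C2 and C6 carry a hydrogen and are bonded to the ring oxygen, so the five-membered ring has two carbon ends, and only C6 stands next to the carbon with the methoxy group. The partner `C[CH:8]=[O:5]` has a methyl group on C8, and C8 is double-bonded to O5.

What has to be known first is which atoms can join. Two bonds must form, one from C8 and one from O5, and the ring offers C2 and C6 to receive them. That allows two pairings. On the para paths C2-C8 forms and C6-O5 forms, as in `CO[c:1]1[cH:7][cH:2]o[cH:6]1.C[CH:8]=[O:5]>>CO[C:1]1=[CH:7][C@H:2]2O[C@@H:6]1[O:5][C@H:8]2C`. On the meta paths C6-C8 forms and C2-O5 forms, as in `CO[c:1]1[cH:7][cH:2]o[cH:6]1.C[CH:8]=[O:5]>>CO[C:1]1=[CH:7][C@H:2]2O[C@@H:6]1[C@@H:8](C)[O:5]2`. In both pairings C8-O5 drops to a single bond and C1-C7 rises to a double bond. Each pairing comes in an endo and an exo form, and the reacting atoms form a ring of six atoms in all four. The products are `COC1=C[C@H]2O[C@@H]1O[C@H]2C` for endo para, `COC1=C[C@H]2O[C@@H]1O[C@@H]2C` for exo para, `COC1=C[C@@H]2O[C@H]1[C@@H](C)O2` for exo meta and `COC1=C[C@@H]2O[C@H](C)[C@H]1O2` for endo meta.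

Can the structures alone rank these four? The forecaster reasoned that the methoxy group would donate electron density into the ring and make C6 the most nucleophilic ring end. It reasoned that C8 would be the electrophilic end of the carbonyl. The meta paths should therefore pair the strongest sites and have the lower barriers. The para paths would put C8 on the less activated C2 and should lie higher. The forecaster thought that the exo arrangement would keep the methyl on C8 clear of the ring. It expected exo slightly below endo in both pairings. The barriers would then rise in the order exo meta, endo meta, exo para, endo para.

Barriers are counted from the separated molecules; unless something else is named they are given in electronic energy, in the gas phase, at ωB97M-V/def2-TZVP//B3LYP-D3(BJ)/def2-SVP. For the four paths side by side, the blind forecast that the barriers would rise in the order the exo meta path, the endo meta path, the exo para path and the endo para path holds as far as the calculation tells them apart: in rising order of the barrier in electronic energy above the separated molecules at ωB97M-V/def2-TZVP//B3LYP-D3(BJ)/def2-SVP in the gas phase: the endo meta path, 20.8 kcal/mol, and the exo meta path, 20.9 kcal/mol, about the same; the endo para path, 26.1 kcal/mol, and the exo para path, 26.3 kcal/mol, about the same.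

What do the four transition states look like? One convention comes first: the bond orders are of Wiberg's kind, in the IAO basis, at B3LYP-D3(BJ)/def2-SVP. The endo para transition state has lengths of 1.87 Å for C2-C8 and 2.02 Å for C6-O5 at the transition state of the endo para path. There C2-C8 has made 63% of its change in bond order, and C6-O5 has made 40% of its change in bond order.

Does exo in place of endo alter this geometry? The optimised exo para structure has lengths of 1.87 Å for C2-C8 and 2.03 Å for C6-O5 at the transition state of the exo para path. In that structure C2-C8 has made 63% of its change in bond order, and C6-O5 has made 40% of its change in bond order.

Now the other pairing, with C8 on C6. The endo meta transition state shows lengths of 1.86 Å for C6-C8 and 2.06 Å for C2-O5 at the transition state of the endo meta path. Here C6-C8 has made 63% of its change in bond order, and C2-O5 has made 37% of its change in bond order. The exo meta structure comes with lengths of 1.84 Å for C6-C8 and 2.08 Å for C2-O5 at the transition state of the exo meta path. For this one, C6-C8 has made 64% of its change in bond order, and C2-O5 has made 37% of its change in bond order.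

How far apart do the two meta paths stand in energy? The barrier in electronic energy above the separated molecules at ωB97M-V/def2-TZVP//B3LYP-D3(BJ)/def2-SVP in the gas phase of the exo meta path and that of the endo meta path lie 0.1 kcal/mol apart, which counts as about the same. In the calculation, the endo meta path and the exo meta path lie too close to name a winner. And between the pairings? Taking the two endo forms, the barrier in electronic energy above the separated molecules at ωB97M-V/def2-TZVP//B3LYP-D3(BJ)/def2-SVP in the gas phase of the endo meta path lies 5.3 kcal/mol below that of the endo para path. The series as a whole spans a range of 5.5 kcal/mol between the lowest and the highest value of the barrier in electronic energy above the separated molecules at ωB97M-V/def2-TZVP//B3LYP-D3(BJ)/def2-SVP in the gas phase in the series.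

Do the two new bonds keep pace with each other? At the transition state of the endo para path, C6-O5 is less advanced than C2-C8. At the transition state of the endo meta path, C2-O5 is less advanced than C6-C8, and C6-C8 is further along than C2-O5 at the transition state of the exo meta path. Where do these saddle points stand between the two sides of the reaction? Computed for each, the transition state is central in all four paths.

One question remains: what do the products come to against the starting molecules? The calculation answers for all four, in rising order of the reaction energy in electronic energy between the separate, relaxed molecules of the two sides at ωB97M-V/def2-TZVP//B3LYP-D3(BJ)/def2-SVP in the gas phase: the exo meta path, -4.1 kcal/mol, and the endo meta path, -3.8 kcal/mol, and the exo para path, -3.6 kcal/mol, and the endo para path, -3.2 kcal/mol, about the same.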